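We begin with the groups, because that is all the board shows us so far. In `FC(F)[C:8]#[N+:9][S-:6]` a difluoromethyl group sits on C8, and C8, N9 and S6 stand in a row. In the partner, `CC/[CH:4]=[CH:7]/C=O`, an ethyl group sits on C4 and an aldehyde group sits on C7. The other member, `[CH:8]#[N+:9][S-:6]`, carries a hydrogen on C8 and has the same partner. The one change therefore stands directly on an atom that gains a bond. Here is the whole step as we draw it for the difluoromethyl member: `FC(F)[C:8]#[N+:9][S-:6].CC/[CH:4]=[CH:7]/C=O>>CC[C@H:4]1[C:8](C(F)F)=[N:9][S:6][C@@H:7]1C=O`. C8-C4 forms, S6-C7 forms, C8-N9 drops to a double bond, and C4-C7 drops to a single bond. The product, `CC[C@H]1C(C(F)F)=NS[C@@H]1C=O`, is a five-membered ring.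

What should the group on C8 do? The forecaster reasoned that the main electron flow would run from the dipole into the enal. The forecaster argued that a difluoromethyl group would pull electron density out of the dipole and weaken that flow. It expected the same group to get in the way where C8 must approach C4 and its ethyl group. A hydrogen on C8 should carry neither penalty. The forecaster expected the hydrogen member to have the lower barrier, and it guessed the size of the gap.

Barriers are counted from the separated molecules; unless something else is named they are given in electronic energy, in the gas phase, at ωB97M-V/def2-TZVP//B3LYP-D3(BJ)/def2-SVP. The blind forecast that the hydrogen member would have the lower barrier does not hold: the barrier in electronic energy above the separated molecules at ωB97M-V/def2-TZVP//B3LYP-D3(BJ)/def2-SVP in the gas phase for the difluoromethyl member, 4.6 kcal/mol, is lower than that for the hydrogen member, 7.6 kcal/mol. On the size of the gap, the blind forecast of 2.5 kcal/mol for the gap by which the hydrogen member would lie below the other, both barriers taken in electronic energy above the separated molecules at ωB97M-V/def2-TZVP//B3LYP-D3(BJ)/def2-SVP in the gas phase, came out 5.5 kcal/mol too large. We write the pair down once more as a single line on the board: the barrier in electronic energy above the separated molecules at ωB97M-V/def2-TZVP//B3LYP-D3(BJ)/def2-SVP in the gas phase of the difluoromethyl member lies 3.0 kcal/mol below that of the hydrogen member.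

Now we turn to the two transition states. We ask about C8-C4, at the carbon that carries the change, and then about S6-C7. The bond orders are of Wiberg's kind, in the IAO basis, at B3LYP-D3(BJ)/def2-SVP. The two members are about the same in the C8-C4 distance, the S6-C7 distance, the mean share of their change in bond order that the two forming bonds have made and the synchronicity, all at the transition state. As for the position on the path, the transition state is early in both members.

Next we go to the end of the step, where the two products stand on the board. Here the reaction energy in electronic energy between the separate, relaxed molecules of the two sides at ωB97M-V/def2-TZVP//B3LYP-D3(BJ)/def2-SVP in the gas phase for the difluoromethyl member, -57.2 kcal/mol, is lower than that for the hydrogen member, -49.6 kcal/mol. We close with a second pair of barriers, from the geometry's own calculation: the barrier in electronic energy above the separated molecules at B3LYP-D3(BJ)/def2-SVP in the gas phase for the hydrogen member, 2.4 kcal/mol, is higher than that for the difluoromethyl member, -1.0 kcal/mol.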